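`C[C:1](=O)[O:2]/[CH:7]=[C:6](/C(=O)C(F)(F)F)[C:8](C)=[O:9]>>C[C:1](=O)[O:9]/[C:8](C)=[C:6](/C(=O)C(F)(F)F)[CH:7]=[O:2]`

`C[C:1](=O)[O:2]/[CH:7]=[C:6](/CC#N)[C:8](C)=[O:9]>>C[C:1](=O)[O:9]/[C:8](C)=[C:6](/CC#N)[CH:7]=[O:2]`

Taken from left to right as drawn, the one reaction is a 1,5-shift of an acyl group between the two oxygens of an enol ester of a 1,3-dicarbonyl compound and so is the other.

The trifluoroacetyl member and the cyanomethyl member share one reacting core, so a single description of the bonds serves for both. On the left-hand side of each stands an enol ester: the acetyl carbon C1 is bonded to O2, O2 to C7, a carbon bearing one hydrogen, and C7 is double-bonded to C6. C6 also carries C8, a ketone carbon with a methyl group and the carbonyl oxygen O9. On the right-hand side of each stands an isomer of that ester, in which the acetyl group is on O9 and C7 with O2 makes an aldehyde. The new bond is O9-C1, and O2-C1 is lost. C7-O2 rises to a double bond and C8-C6 rises to a double bond. O9-C8 drops to a single bond and C6-C7 drops to a single bond. The one group that differs is the group on C6: a trifluoroacetyl group in the trifluoroacetyl member, a cyanomethyl group in the cyanomethyl member. It stands on C6 on both sides of each reaction. That places it directly on an atom whose bonds change, two bonds from O2 and two bonds from O9. The atom bonded to C6 is a carbonyl carbon in the trifluoroacetyl member and a methylene carbon in the cyanomethyl member.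

Both reaction energies are defined alike: the difference between the reactant and the product, each at its lowest located minimum, with the left-hand side subtracted; lower means more negative or less positive, and a lower member is named only where the two differ by more than 1.0 kcal/mol; structures are not part of the comparison: reactants and products are those optimised at B3LYP-D3(BJ)/def2-SVP for both levels; gas phase and electronic energy are common to the four reaction energies.

At B3LYP-D3(BJ)/def2-SVP, 0.6 kcal/mol is computed as the reaction energy of the trifluoroacetyl member, 3.8 kcal/mol as that of the cyanomethyl member: a difference of 3.2 kcal/mol, and the trifluoroacetyl member lies lower.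

The reaction energies at ωB97M-V/def2-TZVP are 2.4 kcal/mol (the trifluoroacetyl member) and 3.8 kcal/mol (the cyanomethyl member): the trifluoroacetyl member is lower in reaction energy by 1.4 kcal/mol.

The difference, the cyanomethyl member's reaction energy less the trifluoroacetyl member's, is itself a reaction energy: that of a formal exchange, the cyanomethyl member's reaction run forwards and the trifluoroacetyl member's run backwards.

From B3LYP-D3(BJ)/def2-SVP to ωB97M-V/def2-TZVP, +1.8 kcal/mol is the shift of the trifluoroacetyl member's reaction energy and 0.0 kcal/mol that of the cyanomethyl member's; that takes the difference from +3.2 kcal/mol to +1.4 kcal/mol: a change of 1.8 kcal/mol.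

For this class the count runs over 310 pairs, which draw on 234 reactions: by size, reaction energies shift by 0.3 kcal/mol in the median and differences change by 0.3 kcal/mol; eight in ten differences change by no more than 0.8 kcal/mol; 83 pairs can be ranked at B3LYP-D3(BJ)/def2-SVP, and at ωB97M-V/def2-TZVP the ranking is unchanged in 56, reversed in none and lost, as too close, in 27; this pair is part of that count.

If a further pair from the class is to be judged, take the difference as it stands at B3LYP-D3(BJ)/def2-SVP and use that value at ωB97M-V/def2-TZVP: eight pairs out of ten stay within 0.8 kcal/mol; the lower member stays the lower in 56 of 83 pairs that can be ranked; here the difference is no steadier than a single reaction energy, whose median shift is 0.3 kcal/mol against 0.3 kcal/mol; agreement between the two settings is counted; the accuracy of either level is a separate matter.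

The rule, applied to this pair, misses by 1.8 kcal/mol, outside the 0.8 kcal/mol allowed; the ranking is the same both times: the trifluoroacetyl member lies lower at B3LYP-D3(BJ)/def2-SVP and at ωB97M-V/def2-TZVP.

How often such an estimate holds was counted on some computed cases of the class; for further cases it may hold less often.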